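Could you walk me through what happens, bond by bond, when nitrous oxide reacts with this alkene?

Gladly, and we will take it slowly. We begin at the reactant end of the path, where the two partners stand as drawn on the left of the reaction, and we read the labels with care: `[N-:1]=[N+:2]=[O:5].CC(C)(C)O/[CH:3]=[CH:8]\C>>CC(C)(C)O[C@@H:3]1[O:5][N:2]=[N:1][C@@H:8]1C`. On the left, N1, N2 and O5 make up the chain of nitrous oxide: N1 is the end nitrogen with the formal negative charge, N2 is the central nitrogen with the formal positive charge, and O5 is the oxygen at the other end. In the alkene, C3 and C8 share the double bond. C3 carries the tert-butoxy group through its oxygen, and C8 carries the methyl group. At this end of the path, O5 and N1 have no bond to either carbon.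

Now read across to the right-hand side. O5 is bonded to C3, N1 is bonded to C8, and the ring holds five atoms: C3, O5, N2, N1 and C8. So two bonds form, O5-C3 and N1-C8. C3-C8 drops to a single bond, and O5-N2 drops to a single bond as well. The step drawn here, read from left to right, is a 1,3-dipolar cycloaddition of nitrous oxide to an alkene.

Three things are open in this drawing: how high the climb is, where the transition state lies on the path, and in what order the two new bonds grow.

A word on conventions: the level is B3LYP-D3(BJ)/def2-SVP in the gas phase, the energies are given in electronic energy and a barrier is counted from the complex of the two partners, unless something else is named. Also, the charges are IAO charges and the bond orders are of Wiberg's kind, in the IAO basis.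

Where does the transition state lie? 38% of the stretch of the path in which the bonds change lies before the transition state. Judged by how far the bond changes have come at the transition state, 36% on average (under 40% early, over 60% late), the transition state is early; the per cent of the stretch says where it lies on the way, which is another measure.

How high is it? The calculation gives a barrier of 25.2 kcal/mol at B3LYP-D3(BJ)/def2-SVP in the gas phase, in electronic energy, above the complex of the two partners. Beside it stands a barrier of 29.9 kcal/mol at ωB97M-V/def2-TZVP//B3LYP-D3(BJ)/def2-SVP in the gas phase, in electronic energy, above the complex of the two partners. The path runs in one stage.

Do the two new bonds, O5-C3 and N1-C8, change together or one after the other? Along the path O5-C3 lags behind N1-C8. Bond by bond, N1-C8 has made half of its change by 40% of the stretch of the path in which the bonds change, and O5-C3 has made half of its change by 64% of that stretch.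

Keep your eye on O5 and C3, and on N1 and C8, at the next point: once 52% of the stretch of the path in which the bonds change lies behind, the electronic energy at B3LYP-D3(BJ)/def2-SVP in the gas phase has come to 22.5 kcal/mol above the complex of the two partners; O5-C3 measures 2.13 Å (bond order 0.35), N1-C8 measures 1.80 Å (0.66). Stay with the same four atoms: once 98% of that stretch lies behind, the energy has come to -1.7 kcal/mol; O5-C3 measures 1.57 Å (bond order 0.80), N1-C8 measures 1.49 Å (0.96).

From the point at 98% of that stretch the energy has 4.7 kcal/mol yet to fall to the minimum at the product end of the path. The step has a -6.4 kcal/mol reaction energy at B3LYP-D3(BJ)/def2-SVP in the gas phase, in electronic energy, between the minima at the two ends of the path.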